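Student: how close can somebody come to the transition state of this fragmentation who sees only the drawn structures?

Begin with what the forecaster could see. It had the reactant `C[C:2](=O)[CH:1](C)[CH2:6][C:7](N)=O` and the two products, `C[CH:1]=[CH2:6]` and `C[C:2](=O)[C:7](N)=O`. It was told which bonds change, and at which level and in which medium the answer was wanted. It saw no energy, no length and no bond order from the calculation.

Read the structures yourself. C1 carries a methyl group and the acetyl carbon C2. C1 is joined to the methylene carbon C6, and C6 is joined to the amide carbon C7. In the products C1-C2 breaks and C6-C7 breaks. C7-C2 forms, which joins the two carbonyl carbons. C1-C6 rises to a double bond, and that gives the alkene. The reacting atoms C1, C2, C7 and C6 form a ring of four atoms at the transition state.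

Now the reasoning. The forecaster argued that a four-centre exchange with no lone pair and no heteroatom to relay the electrons would be orbitally unfavourable. It reasoned that two electrophilic carbonyl carbons should be poor partners for a bond to each other. The methyl group and the amino group were expected to give scant help. Some relief was expected from the developing alkene, and the forecaster thought that the carbonyl groups could share the character set free in the cleaving bonds. The forecaster concluded that the barrier should lie below a plain homolysis of a carbon-carbon bond, but should still be high. Both breaking bonds were expected to be stretched at the transition state. The forecaster thought that alkene character would develop at C1 first, and it reasoned that C1-C2 should be the longer of the two breaking bonds. The forecaster judged that breaking would be far along while the making would be only partial, so it expected a central transition state.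

Then the calculation, beginning with geometry. The bond from C1 to the acetyl carbon starts with C1-C2 at 1.54 Å at the reactant end of the path, and the optimised saddle point has C1-C2 at 1.74 Å at the transition state. On this length, the forecast of 2.25 Å for C1-C2 is 0.51 Å longer than the calculated value. The bond from the methylene carbon to the amide carbon starts with C6-C7 at 1.52 Å at the reactant end of the path, and at the top of the path the structure shows C6-C7 at 2.23 Å at the transition state. The forecast of 2.10 Å for C6-C7 is 0.13 Å shorter than the calculated value and counts as a hit. Set side by side, C6-C7 at the transition state, 2.23 Å, is longer than C1-C2, 1.74 Å. The forecaster's guess that C1-C2 would be the longer breaking bond does not hold. The bond between the carbonyl carbons is found with C7-C2 at 1.92 Å at the transition state, and it ends with C7-C2 at 1.55 Å at the product end of the path.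

How far has each bond come? A word on the measure: the bond orders are of Wiberg's kind, in the IAO basis and the charges are IAO charges, at B3LYP-D3(BJ)/def2-SVP. By this measure C6-C7 has made 78% of its change in bond order at the transition state, and C1-C2 has made 35% of its change in bond order. For the bond between the carbonyl carbons, C7-C2 has made 52% of its change in bond order. The ring's fourth bond has a C1-C6 bond order of 1.22. Over the ring, on average the three forming and breaking bonds stand at 55% of their change in bond order. As to where the saddle point lies, the blind forecast that the transition state would be central holds: the saddle point is central.

The energy remains, and it needs its convention: barriers are counted from the minimum at the reactant end of the path; unless something else is named they are given in electronic energy, in the gas phase, at M06-2X/def2-TZVP//B3LYP-D3(BJ)/def2-SVP. The products' side comes out with a 24.7 kcal/mol reaction energy in electronic energy between the minima at the two ends of the path at M06-2X/def2-TZVP//B3LYP-D3(BJ)/def2-SVP in the gas phase. The climb to the four-membered ring amounts to a barrier of 86.2 kcal/mol in electronic energy above the minimum at the reactant end of the path at M06-2X/def2-TZVP//B3LYP-D3(BJ)/def2-SVP in the gas phase. Here the blind forecast of 72.0 kcal/mol for the barrier in electronic energy above the minimum at the reactant end of the path at M06-2X/def2-TZVP//B3LYP-D3(BJ)/def2-SVP in the gas phase lies 14.2 kcal/mol under the calculated value.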